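`C[C:7](N[O:2][CH:6]=O)=[O:5]`

The two reactants differ in one group only: C7 carries a methyl group in `CC(=O)NOC=O` and a hydrogen atom in `O=CNOC=O`. The labelled equation for the methyl member is `C[C:7](N[O:2][CH:6]=O)=[O:5]>>C[C:7]1([O:5][CH:6]=O)N[O:2]1`. C7 is a carbonyl carbon, joined to O5 by a double bond and to nitrogen, and the nitrogen bears O2, which in turn holds the formyl carbon C6. In the step the formyl group passes from O2 to O5. C6-O2 breaks, C6-O5 forms, and C7-O2 closes a ring of three atoms made of carbon, nitrogen and oxygen. The reacting atoms C7, O5, C6 and O2 form a ring of four atoms at the transition state. The varied group therefore sits directly on an atom that takes up a new bond.

What does this exchange do to the barrier? Which of the changing bonds responds to it, and where does the charge go? For what comes next, energies are given in electronic energy at ωB97M-V/def2-TZVP//B3LYP-D3(BJ)/def2-SVP in the gas phase, unless something else is named, and a barrier is counted from the minimum at the reactant end of the path. In the calculation, going from the hydrogen member to the methyl member lowers the barrier in electronic energy above the minimum at the reactant end of the path at ωB97M-V/def2-TZVP//B3LYP-D3(BJ)/def2-SVP in the gas phase by 2.8 kcal/mol, from 63.9 kcal/mol to 61.1 kcal/mol.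

The transition states are described through bond orders and charges; bond orders are Wiberg bond orders in the IAO basis and charges are IAO charges, at B3LYP-D3(BJ)/def2-SVP. The group stands on C7. The bond to ask about at the outset is C7-O2, and the computed result is that the share of its change in bond order that C7-O2 has made at the transition state of the hydrogen member, 54%, is larger than that at the transition state of the methyl member, 48%. The charge on the substituted carbon is the next point: the charge on C7 at the transition state of the hydrogen member, 0.38 e, is more negative than that at the transition state of the methyl member, 0.51 e. Its new partner is O2, where the charge on O2 at the transition state of the hydrogen member, -0.30 e, is more positive than that at the transition state of the methyl member, -0.33 e.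

The formyl transfer involves the two bonds at C6. For the methyl member, C6-O2 is further along than C6-O5 at the transition state of the methyl member. In the other case, at the transition state of the hydrogen member, C6-O2 is further along than C6-O5, and C6-O2 and C7-O2 are about equally far along at the transition state of the hydrogen member. For the remaining quantities, the two members are about the same in the share of its change in bond order that C6-O5 has made, the share of its change in bond order that C6-O2 has made, the charge on O5 and the charge on C6, all at the transition state. As to the place of the saddle point along the path, the transition state is central in both members.

Where does the step end? At the product side, the reaction energy in electronic energy between the minima at the two ends of the path at ωB97M-V/def2-TZVP//B3LYP-D3(BJ)/def2-SVP in the gas phase for the hydrogen member, 25.1 kcal/mol, is higher than that for the methyl member, 23.6 kcal/mol.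

The geometries come from a different treatment, which has barriers of its own. The methyl member shows a barrier of 65.6 kcal/mol in electronic energy above the minimum at the reactant end of the path at B3LYP-D3(BJ)/def2-SVP in the gas phase for the methyl member. The hydrogen member shows a barrier of 67.5 kcal/mol in electronic energy above the minimum at the reactant end of the path at B3LYP-D3(BJ)/def2-SVP in the gas phase for the hydrogen member.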